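`O=C1CC[N+:7](=[CH2:5])[N-:8]1.Fc1c(F)c(F)c([C:2]#[CH:6])c(F)c1F>>O=C1CC[N:7]2[CH2:5][C:2](c3c(F)c(F)c(F)c(F)c3F)=[CH:6][N:8]12`

`O=C1CC[N+:7](=[CH2:5])[N-:8]1.N#CC[C:2]#[CH:6]>>N#CC[C:2]1=[CH:6][N:8]2C(=O)CC[N:7]2[CH2:5]1`

Each of the two reactions drawn here, read from left to right, is a 1,3-dipolar cycloaddition of an azomethine imine to an alkyne.

Both reactions start from the same azomethine imine, a five-membered ring of two neighbouring nitrogens and three carbons, one of those carbons being a carbonyl. N7 bears the formal plus charge and a double bond out of the ring to the methylene carbon C5. N8 bears the formal minus charge and is bonded to the carbonyl carbon. The other partner in both reactions is a terminal alkyne: C6 carries the hydrogen and C2 carries the group. The bond changes are also the same in the two cases. Two bonds form, C5-C2 and N8-C6. C5-N7 drops to a single bond, and the triple bond C2-C6 becomes a double bond. Both formal charges are gone from the drawn product. The one change between the reactions is the group on C2. C2 takes a new bond, and the group stands directly on it. In the pentafluorophenyl member that group is a benzene ring with five fluorine atoms, joined to C2 through its sixth ring carbon. In the cyanomethyl member it is a methylene carbon carrying a cyano group. Each product has two five-membered rings sharing one nitrogen-nitrogen bond: the original ring with its carbonyl, and a new ring with a carbon-carbon double bond. The group stays on that double bond, on the carbon next to the ring methylene.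

Every barrier below is computed at B3LYP-D3(BJ)/def2-SVP in the gas phase; no lower barrier is named where the two lie within 1.0 kcal/mol; the zero of both barriers is the separated molecules; both kinds of energy rest on the geometries computed at B3LYP-D3(BJ)/def2-SVP, and the harmonic frequencies are computed there too; 298.15 K and 1 atm, ideal gas, are the conditions of the free energies; the free energy, unlike the electronic energy, counts that two separate molecules give up free motion to reach one saddle point. For the pentafluorophenyl member the barrier in electronic energy is 3.2 kcal/mol, for the cyanomethyl member it is 3.9 kcal/mol, a gap of 0.7 kcal/mol: too close to call. In free energy the calculation gives 17.0 kcal/mol for the pentafluorophenyl member and 18.1 kcal/mol for the cyanomethyl member; between the two lies a gap of 1.1 kcal/mol, the pentafluorophenyl member being the lower. The change from electronic energy to free energy moves the pentafluorophenyl member's barrier by +13.8 kcal/mol and the cyanomethyl member's by +14.2 kcal/mol; the cyanomethyl member's barrier less the pentafluorophenyl member's makes a gap of +0.7 kcal/mol before the change and of +1.1 kcal/mol after, a move of 0.4 kcal/mol. Among 147 counted pairs that 168 reactions of the class form, a barrier's move has a median size of 13.7 kcal/mol, a gap's move one of 0.6 kcal/mol, and eight of ten gaps move by no more than 1.0 kcal/mol; of the 103 pairs whose gap is called in electronic energy, the order in free energy is the same in 92, the reverse in none and too close to call in 11; this pair is one of those counted. For a further pair of this class, carry the gap over from electronic energy to free energy unchanged and allow 1.0 kcal/mol, which covers eight cases of ten; the barriers themselves move at least twice as far: 13.7 kcal/mol in the median against 0.6 kcal/mol; none of these numbers says how accurate the harmonic treatment is. Here the gap moves by 0.4 kcal/mol, which is within the allowance of 1.0 kcal/mol; too close to call in electronic energy, the pair's order is called in free energy: the pentafluorophenyl member has the lower barrier.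

How often such an estimate holds was counted on some computed cases of the class; for further cases it may hold less often.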